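Can you take me through the step `N[C:7](N)=[N:6]C[CH:8]=[O:1]>>N[C:7]1(N)[O:1][C@H:8]2C[N:6]21`, and tell me what to allow for when a barrier like this one is computed in two ways?

Gladly; start with the drawing. In `N[C:7](N)=[N:6]C[CH:8]=[O:1]`, an open chain, C7 carries two amino groups and a double bond to N6, N6 is joined through a methylene carbon to C8, and C8 is an aldehyde carbon with one hydrogen and a double bond to O1. The bonds that change in this step: a carbon-nitrogen bond forms, a carbon-oxygen bond forms, a carbon-nitrogen double bond becomes a single bond and a carbon-oxygen double bond becomes a single bond; the members of its class, steps that start from one molecule, drawn from two public data sets and recomputed here, share this pattern. Of a structure only the changing bonds, and which of them have an atom in common, decide on membership; 8 non-hydrogen atoms is the largest member's size.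

All four reacting atoms lie in this one molecule. C8-N6 forms across the methylene carbon, joining N6 to the aldehyde carbon. C7-O1 forms, joining the aldehyde oxygen to the carbon with the two amino groups. C8-O1 drops to a single bond, and C7-N6 drops to a single bond. At the saddle point the reacting atoms form a ring of four atoms. The product `N[C:7]1(N)[O:1][C@H:8]2C[N:6]21` has two new rings, a three-membered one and a four-membered one, sharing the C8-N6 bond. C7 now bears two amino groups, O1 and N6; C8 bears O1, N6, the methylene carbon and its hydrogen; N6 has three single bonds, to C7, C8 and the methylene carbon.

Barriers from the minimum at the reactant end of the path, in electronic energy, in the gas phase, on geometries optimised at B3LYP-D3(BJ)/def2-SVP. This step's barrier is 54.3 kcal/mol at B3LYP/def2-SVP and 54.4 kcal/mol at B3LYP-D3(BJ)/def2-SVP: it moves by +0.1 kcal/mol. Eight of ten of the 36 steps of its class computed alike show a move between -0.9 kcal/mol and +0.3 kcal/mol, with a median of -0.1 kcal/mol: this step lies inside that span. A small median move, -0.1 kcal/mol: the allowance is what to mind; for a next step computed alike expect the barrier at B3LYP-D3(BJ)/def2-SVP within 0.8 kcal/mol of its barrier at B3LYP/def2-SVP plus the class's median: in the class itself that held for eight of ten or more of the steps. Taken as it is, this step's barrier at B3LYP/def2-SVP misses the one at B3LYP-D3(BJ)/def2-SVP by 0.1 kcal/mol; adding the median gives 54.2 kcal/mol and leaves 0.2 kcal/mol: within the allowance; for this one step adding the median widens the miss. The 36 steps counted include this step.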